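Student: Which bonds change in this step, and what stands at the atoms that react?

Tutor: Start with the groups on those atoms, in the reaction as drawn: `C[c:8]1[n:5][cH:10][cH:9][n:3][n:11]1.CCO[C:2](C)=[CH2:6]>>CCO[C@:2]1(C)[C@H:9]2[CH:10]=[N:5][C@:8](C)([N:11]=[N:3]2)[CH2:6]1`.

As drawn, from left to right, this step is a Diels-Alder reaction of an azine with an alkene.

The azine `C[c:8]1[n:5][cH:10][cH:9][n:3][n:11]1` is a six-membered ring with three nitrogens, N3, N5 and N11, and its reacting carbons are C8 and C9. C8 carries a methyl group and stands between N5 and N11. C9 carries a hydrogen, and its ring neighbours are N3 and C10. The alkene `[CH2:6]=[C:2](C)OCC` has a methylene end, C6, and its other end, C2, carries an ethoxy group and a methyl group. The product side holds one molecule, `CCO[C@@:2]1(C)[CH2:6][C@:8]2(C)[N:5]=[CH:10][C@H:9]1[N:3]=[N:11]2`. C8-C6 forms and C9-C2 forms, and these are the two new bonds; no bond breaks as drawn. C6-C2 drops to a single bond. C8-N11, N3-C9, C8-N5 and C10-C9 each drop to a single bond, while N11-N3 and N5-C10 each rise to a double bond. C8 and C9 become the bridgeheads of a bicycle, joined by three bridges of two atoms each: N11 and N3, N5 and C10, C6 and C2.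

Electronic energies in the gas phase are used throughout; one set of geometries, optimised at B3LYP-D3(BJ)/def2-SVP, serves both levels; each reaction energy is taken between the separate, relaxed molecules of the two sides.

The reaction energy of this step is 2.9 kcal/mol at B3LYP/def2-SVP, -7.7 kcal/mol at B3LYP-D3(BJ)/def2-SVP, a shift of -10.6 kcal/mol; so the reaction energy changes sign with the level.

Over 586 counted steps of this class, the shift has a median of -10.4 kcal/mol, eight of ten from -12.3 kcal/mol to -8.6 kcal/mol; among those counted, this step lies inside that span.

Given a further step of the class, the estimate of the reaction energy at B3LYP-D3(BJ)/def2-SVP is the value at B3LYP/def2-SVP less 10.4 kcal/mol, give or take 1.9 kcal/mol, that span's farthest reach from its median; that margin is on the change of level alone.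

Applied to this step, the rule turns 2.9 kcal/mol into -7.5 kcal/mol (less 10.4 kcal/mol); the calculation at B3LYP-D3(BJ)/def2-SVP has -7.7 kcal/mol, 0.2 kcal/mol away, inside the margin.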